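Which bonds are made and broken when `CO[C:8]1=[CH:2][C@H:9]2[O:6][C:10](=O)[C@@H:3]1[C:11](C)=[C:5]2Br>>CO[c:8]1[cH:2][cH:9][c:5](Br)[c:11](C)[cH:3]1.O=[C:10]=[O:6]` is read from left to right?

Two bonds have to break, C3-C10 and C9-O6, and the step makes none. The step drawn here, read from left to right, is a retro-Diels-Alder loss of carbon dioxide from the bicyclic adduct of a 2-pyrone and an alkyne.

The reactant `CO[C:8]1=[CH:2][C@H:9]2[O:6][C:10](=O)[C@@H:3]1[C:11](C)=[C:5]2Br` has two bridgehead carbons, C3 and C9, each bearing one hydrogen. Three bridges join them. One is the lactone bridge, in which O6 sits on C9 and the carbonyl carbon C10 sits on C3. The second runs from C3 through C8 and C2 to C9, with a C8-C2 double bond and a methoxy group on C8. The third runs from C3 through C11 and C5 to C9, with a C11-C5 double bond, a methyl group on C11 and a bromine atom on C5. Breaking C3-C10 and C9-O6 frees the lactone bridge as `O=[C:10]=[O:6]`, in which O6-C10 rises to a double bond. The six remaining ring carbons make up the benzene ring of `CO[c:8]1[cH:2][cH:9][c:5](Br)[c:11](C)[cH:3]1`. In that ring C3-C8, C3-C11, C2-C9 and C9-C5, single in the adduct, gain double-bond character, and C8-C2 and C11-C5, double in the adduct, become ring bonds of the same kind.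

One level serves throughout, B3LYP-D3(BJ)/def2-SVP, and the energies are electronic; each barrier stands above the reactant at its lowest located minimum; the geometries are those optimised in the gas phase, and a solvent model enters by single-point energies on them. From the gas phase to a conductor-like polarizable continuum model of acetonitrile this step's barrier goes from 13.8 kcal/mol to 11.3 kcal/mol, a shift of -2.5 kcal/mol with the change of medium. Looking at all 367 counted steps of this class, the shift of the barrier has -1.0 kcal/mol as its median and -1.8 kcal/mol to -0.2 kcal/mol as the span of eight in ten; this step belongs to those counted and lies below that span. If a further step of this class is in question, the barrier in the conductor-like model of acetonitrile is estimated as the one in the gas phase less 1.0 kcal/mol, the margin being 0.8 kcal/mol (so far does the span reach from its median); the margin tells how well the one medium's barrier can stand in for the other's, nothing on the continuum model's accuracy; the margin of this class is larger than half of its median shift (0.8 kcal/mol against 1.0 kcal/mol): in eight of ten counted steps the barrier shifts the same way, by -1.8 kcal/mol at one end and -0.2 kcal/mol at the other. With this step's own numbers the rule reads 13.8 kcal/mol less 1.0 kcal/mol, or 12.8 kcal/mol, while the conductor-like model of acetonitrile gives 11.3 kcal/mol, and that leaves 1.5 kcal/mol, outside the margin; without the 1.0 kcal/mol of the rule the gap is 2.5 kcal/mol.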